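A: `[H]/[N:11]=[C:14](/N)[C:5](=O)[NH:9]N>>N[C:14]([NH:11][NH:9]N)=[C:5]=O` is the first reaction, `N[c:13]1[n:3][nH:8][n:4][cH:1]1>>[H]/[N:8]=[N:3]/[C@@H:13](N)[C:1]#[N:4]` the second reaction. I propose to take them one at a time, each from what goes in to what comes out.
B: Agreed. What goes into the first reaction?
A: `[H]/[N:11]=[C:14](/N)[C:5](=O)[NH:9]N` is an open chain. C14 carries three things: the imine nitrogen N11 with its hydrogen, an amino group, and the carbonyl carbon C5. C5 carries the oxygen and N9. N9 carries a hydrogen and a terminal amino group, which makes this end of the chain a hydrazide.
B: Which bonds change?
A: N9-N11 forms and N9-C5 breaks. N9 keeps its hydrogen and its amino group and moves from carbon to nitrogen. C5-C14 rises to a double bond, and C14-N11 drops to a single bond.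
B: What shape do the reacting atoms take on the way?
A: N9, C5, C14 and N11 form a ring of four atoms at the transition state.
B: And what is there at the end that was not there at the start?
A: `N[C:14]([NH:11][NH:9]N)=[C:5]=O` holds a ketene unit: C14 is doubly bonded to C5, and C5 is doubly bonded to the oxygen. It also holds a chain of three nitrogens, from N11 through N9 to the terminal amino group. The amide link is gone. The amino group on C14 is untouched.
B: How high is the barrier, and from where is it counted?
A: Each barrier is counted from the minimum at the reactant end of the path; all stand at ωB97M-V/def2-TZVP on geometries from B3LYP-D3(BJ)/def2-SVP in the gas phase. Temperature 298.15 K; zero-point and thermal terms from the frequencies at B3LYP-D3(BJ)/def2-SVP. The barrier of the first reaction, kind by kind, in kcal/mol: 93.0 (electronic energy), 91.7 (with zero-point energy), 91.2 (enthalpy), 92.3 (free energy, harmonic, 1 atm), 92.2 (free energy, low modes after Grimme, 1 M).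
B: Now the second reaction. What goes in?
A: `N[c:13]1[n:3][nH:8][n:4][cH:1]1` is a ring of five atoms, three nitrogens and two carbons. N8 sits between N3 and N4 and bears a hydrogen. C13 bears an amino group, and C1 bears H1.
B: Which bonds change there?
A: C13-H1 forms and C1-H1 breaks: the hydrogen goes from one ring carbon to its neighbour. N8-N4 breaks, and with that the ring opens.
B: Which atoms take part at the saddle point?
A: H1, C1, C13, N3, N8 and N4 form a ring of six atoms there.
B: What does the product hold?
A: `[H]/[N:8]=[N:3]/[C@@H:13](N)[C:1]#[N:4]` is an open chain. C1 and N4 end as a cyano group. N3 and N8 end as a diazene unit, drawn with a double bond between them, and N8 still has its hydrogen. C13 now has four single bonds: to the amino group, to the former H1, to C1 and to N3.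
B: And its barrier, in the same five kinds of energy?
A: The barrier of the second reaction, kind by kind, in kcal/mol: 91.3 (electronic energy), 88.0 (with zero-point energy), 87.9 (enthalpy), 87.9 (free energy, harmonic, 1 atm), 87.9 (free energy, low modes after Grimme, 1 M).
B: Put the drawings side by side. Where are they alike?
A: Each reactant has an amino group on a reacting carbon that stays through the change. Each product has a carbon with cumulated or triple bonding that the reactant did not have: a ketene in one, a cyano group in the other.
B: And where not?
A: One makes a nitrogen-nitrogen bond, the other breaks one. One goes from chain to chain, the other opens a ring. One contains oxygen, the other none. The rings of reacting atoms count four and six. On the atoms involved, one or more of the bonds that form or break in the second reaction end at a hydrogen atom, in the first reaction none does; both start from one molecule and end as one.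
B: What does zero-point energy do to each barrier?
A: In the calculation, adding zero-point energy moves the second reaction's barrier by -3.3 kcal/mol and the first reaction's by -1.3 kcal/mol: the second reaction's step is the lower by 2.0 kcal/mol.
B: Which of the steps from kind to kind moves each barrier most?
A: In both reactions the step that moves the barrier most is zero-point energy: -1.3 kcal/mol in the first, -3.3 kcal/mol in the second.
B: And the step from enthalpy to free energy?
A: Going from enthalpy to free energy (harmonic, 1 atm) moves the first reaction's barrier by +1.1 kcal/mol and the second reaction's by 0.0 kcal/mol: the first reaction's step is the higher by 1.1 kcal/mol.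
B: What of the change of standard state?
A: Moving the standard state from 1 atm to 1 M leaves both free-energy barriers as they are: in each reaction one species goes in and one saddle point comes out.
B: How do the two barriers stand against each other at the two ends of the sequence?
A: In electronic energy the first reaction's barrier is the higher by 1.7 kcal/mol, in free energy (low modes after Grimme, 1 M) by 4.3 kcal/mol: the gap has grown by 2.6 kcal/mol.
B: How often does the zero-point step fall this way in pairs of this kind?
A: As in 82 of 100 pairs of this kind, the reaction with a hydrogen among the atoms whose bonds form or break has the lower zero-point step.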